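Read the open chain `C/[C:2](N)=[C:3](\O)[N:7]=[CH2:9]` from one end to the other. C2 carries a methyl group and an amino group and is double bonded to C3. C3 carries a hydroxy group and is single bonded to N7. N7 is double bonded to C9, a methylene end with nothing but hydrogens on it. In the product `C[C:2]1(N)[CH2:9][N:7]=[C:3]1O` the four atoms C2, C3, N7 and C9 make up a four-membered ring.

Which bonds have to change for that? C2-C9 forms, and no bond breaks. C3-C2 drops to a single bond, C3-N7 rises to a double bond, and C9-N7 drops to a single bond. C2 ends up with four single bonds: to the methyl group, to the amino group, to C3 and to C9.

What would one expect from these structures alone? The forecaster reasoned that this is a four-electron ring closure across the ends of a conjugated chain. It reasoned that the closure would be costly because the small ring with its inner double bond is an unfavourable place to end up. The forecaster argued that the open form is well stabilised by its conjugation and by the amino and hydroxy groups, and that the closure would destroy this. Nothing in the substituents was expected to ease the climb, so the barrier should be high. The forecaster judged the product to lie well above the reactant, so the transition state should be late. It reasoned that a closure of this kind would pass over a single transition state with no stop on the way, so the path should run in one stage.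

Now to the path itself, and two conventions come with it. On the energies: unless something else is named, an energy here is an electronic energy at B3LYP-D3(BJ)/def2-SVP in the gas phase, and a barrier is counted from the minimum at the reactant end of the path. On the bonds: by bond order is meant the Wiberg bond order in the IAO basis, by charge the IAO charge.

Where do C2 and C9 stand at the start of the stretch? 1% into the stretch of the path in which the bonds change, the electronic energy at B3LYP-D3(BJ)/def2-SVP in the gas phase stands at 26.8 kcal/mol above the minimum at the reactant end of the path; C2-C9 is 2.56 Å long (bond order 0.17).

Where along the stretch does the top of the climb come? In the calculation the transition state lies at 42% of the stretch of the path in which the bonds change. On the position, the blind forecast that the transition state would be late does not hold: judged by how far the bond changes have come, the transition state is central.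

What does the new bond look like at the middle of the stretch? 50% into the stretch of the path in which the bonds change, the electronic energy at B3LYP-D3(BJ)/def2-SVP in the gas phase stands at 40.1 kcal/mol above the minimum at the reactant end of the path; C2-C9 is 2.17 Å long (bond order 0.60).

Does the path hold any stop between the two ends? The blind forecast that the path would run in one stage holds: the path runs in one stage.

How high is the climb? The path has a barrier in electronic energy above the minimum at the reactant end of the path at B3LYP-D3(BJ)/def2-SVP in the gas phase that comes to 40.8 kcal/mol. On the same geometries the second method gives a barrier in electronic energy above the minimum at the reactant end of the path at ωB97M-V/def2-TZVP//B3LYP-D3(BJ)/def2-SVP in the gas phase that comes to 38.2 kcal/mol. As for the height, the blind forecast of 42.0 kcal/mol for the barrier in electronic energy above the minimum at the reactant end of the path at B3LYP-D3(BJ)/def2-SVP in the gas phase lies 1.2 kcal/mol over the calculated value and counts as a hit.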